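Start with what is drawn. The reactant `C[NH:7][C:1](=[O:2])[CH:4](N)[CH:8]=O` has a central carbon, C4, that carries three things: a free amino group, an aldehyde group whose carbon is C8, and a secondary amide whose carbonyl carbon is C1. The amide carbonyl oxygen is O2, and the amide nitrogen N7 bears one hydrogen and one methyl group. The products are `N[CH:4]=[C:1]=[O:2]` and `C[NH:7][CH:8]=O`. To get there, N7 has to change partners. N7-C8 forms, N7-C1 breaks and C4-C8 breaks. The four atoms N7, C1, C4 and C8 make up the ring of the transition state. C4-C1 rises to a double bond in the first product, which keeps the amino group on C4.

What would one expect from the structures alone? The forecaster reasoned that a ring of four atoms should give poor overlap and a costly passage. It reasoned that N7 should be a weak nucleophile, since its lone pair was thought to be shared with the carbonyl group at C1. The forecaster judged C8 to be the most electrophilic site, so it expected N7 to attach there as the opening move. The forecaster pictured the fragmentation as coming only once that contact was made, so that N7-C8 would change before N7-C1. The forecaster concluded that the path would run in two stages, addition and then fragmentation. It reasoned that the product built on C4, C1 and O2 should be costly to make, and it expected a late transition state for that reason. From these points the forecaster guessed its barrier.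

Now walk along the path. Two conventions are needed for that: the level is B3LYP-D3(BJ)/def2-SVP in the gas phase and the energies are given in electronic energy, unless something else is named; a barrier is counted from the minimum at the reactant end of the path. Also, the bond orders are of Wiberg's kind, in the IAO basis and the charges are IAO charges.

Near the reactant end the thing to look at is the gap between the amide nitrogen and the aldehyde carbon, next to the two bonds that are to be cut. The calculation places its opening point there: 2% into the stretch of the path in which the bonds change, the electronic energy at B3LYP-D3(BJ)/def2-SVP in the gas phase stands at 13.1 kcal/mol above the minimum at the reactant end of the path; N7-C8 is 2.39 Å long (bond order 0.07), C4-C8 is 1.55 Å long (0.94), N7-C1 is 1.39 Å long (1.14).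

Next look at the same three bonds around the top of the profile. By the calculation, 50% into that stretch the energy stands at 49.8 kcal/mol; N7-C8 is 1.57 Å long (bond order 0.77), C4-C8 is 2.20 Å long (0.33), N7-C1 is 1.57 Å long (0.74).

Where does the summit itself lie? The calculation finds that the transition state comes at 44% of the stretch of the path in which the bonds change. On the position: the blind forecast that the transition state would be late does not hold: judged by how far the bond changes have come, the transition state is central.

How high is it? The calculation gives a barrier of 50.3 kcal/mol in electronic energy above the minimum at the reactant end of the path at B3LYP-D3(BJ)/def2-SVP in the gas phase. On the same geometries it gives a barrier of 53.2 kcal/mol in electronic energy above the minimum at the reactant end of the path at ωB97M-V/def2-TZVP//B3LYP-D3(BJ)/def2-SVP in the gas phase. On the height: the blind forecast of 52.0 kcal/mol for the barrier in electronic energy above the minimum at the reactant end of the path at B3LYP-D3(BJ)/def2-SVP in the gas phase came out 1.7 kcal/mol too high, which counts as a hit.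

Do the bonds at the aldehyde carbon go one by one? According to the calculation, along the path N7-C8 and C4-C8 change together. The halfway marks put figures on this: N7-C8 is half changed at 41% of the stretch of the path in which the bonds change, and C4-C8 is half changed at 41% of that stretch. For the old amide bond the calculation finds that N7-C1 is half changed at 64% of that stretch. On the sequence: the blind forecast that N7-C8 would change before N7-C1 along the path holds: along the path N7-C1 lags behind N7-C8.

What is left is the overall shape of the path. On that point, the forecast that the path would run in two stages does not hold: the path runs in one stage.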